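The ring of atoms in which the bonds change has five members at the saddle point of this step: `CC(=O)[C:9]#[N+:5][N-:7]C.C1COC([C:2]#[N:6])O1>>CC(=O)[c:9]1[n:5][n:7](C)[c:2](C2OCCO2)[n:6]1`. Of these atoms, C9, N5 and N7 come from one molecule, C2 and N6 from the other. The step drawn here, read from left to right, is a 1,3-dipolar cycloaddition of a nitrile imine to a nitrile.

The nitrile imine is `C[N-:7][N+:5]#[C:9]C(C)=O`. Its three reacting atoms stand in a chain: C9 is joined to N5 by a triple bond as drawn, and N5 is joined to N7 by a single bond. The drawing puts a positive formal charge on N5 and a negative formal charge on N7. C9 bears an acetyl group, whose carbonyl carbon stands directly beside this reacting carbon. N7 bears a methyl group. N5 bears no substituent: its sole neighbours are C9 and N7.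

The nitrile is `[N:6]#[C:2]C1OCCO1`. Its two reacting atoms are the cyano carbon C2 and the cyano nitrogen N6, joined by a triple bond as drawn. N6 is terminal and carries nothing further. C2 is bonded to a carbon of a dioxolane ring, the ring carbon that stands between the two oxygens and carries one hydrogen. The atoms of that ring bear no labels in the reaction, and none of them is a reacting atom.

Two new bonds form between the molecules. C9-N6 joins the acetyl-bearing carbon to the cyano nitrogen. N7-C2 joins the methyl-bearing nitrogen to the cyano carbon. No bond breaks. N5 and N7 remain neighbours, and so do C9 and N5, and N6 and C2. The two bonds drawn triple on the left, C9-N5 and N6-C2, stand as ring bonds on the right.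

The product is the triazole `CC(=O)[c:9]1[n:6][c:2](C2OCCO2)[n:7](C)[n:5]1`. Read round its ring, the atoms run C9, N5, N7, C2, N6 and back to C9. The acetyl group stays on C9, the methyl group on N7 and the dioxolane ring on C2. N5 and N6 each have two ring neighbours and bear no substituent.

At B3LYP-D3(BJ)/def2-SVP in the gas phase: electronic energies, counted from the complex of the two partners; a bond's progress is the share made of its change in Wiberg bond order between the path's two ends. The barrier comes to 10.3 kcal/mol, the reaction energy to -74.8 kcal/mol. At the saddle point C9-N6 measures 2.20 Å (bond order 0.23) and N7-C2 measures 2.23 Å (bond order 0.21). The 47 steps of its class, computed alike, have a median of 17% for how far the two forming bonds have come at the saddle point, and eight of ten lie between 15% and 18%; here it is 17% on the mean: this step lies at that median. Halved at the median of their reaction energies, -78.0 kcal/mol, these steps show a median of 17% at the saddle points of the more downhill half and of 17% in the other half: within a point of each other: in this class the two halves do not part; this step is of the less downhill half. Its class beside two others computed alike, in the order of their median reaction energies; each gives that median and the median of how far the bonds have come at the saddle points: this step's own class, 47 steps: -78.0 kcal/mol, 17%; 34 steps of the kind a Diels-Alder reaction of a 2-pyrone with an alkene: -13.6 kcal/mol, 40%; 701 steps of the kind an electrocyclic ring opening of a cyclobutenone to a vinylketene: -1.1 kcal/mol, 59%. In this step's class the bonds have come within 2 points of the class's median in eight of ten or more of the steps: so much to allow for on a next step of the class. At the more reliable ωB97M-V/def2-TZVP the median reaction energy for the Diels-Alder reaction of a 2-pyrone with an alkene would be about -21 kcal/mol in place of -13.6 kcal/mol.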